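Here on the board we have `C[C:4]1(C)[C:3](=O)[CH:5]=[C:9]1C(F)F>>C[C:4](C)=[C:9](C(F)F)[CH:5]=[C:3]=O`, and we begin with what sits on the reacting atoms. C3 carries the carbonyl oxygen, C4 carries two methyl groups, C9 carries the difluoromethyl group and C5 carries one hydrogen. The left-hand structure has a ring of four carbons. Reading across to the right, C3-C4 breaks, C3-C5 rises to a double bond, C9-C4 rises to a double bond and C5-C9 drops to a single bond. The step drawn here, read from left to right, is an electrocyclic ring opening of a cyclobutenone to a vinylketene.

We found the saddle point and the minima on both sides at B3LYP-D3(BJ)/def2-SVP, in the gas phase. Every other level on our list is a single point on those geometries. Three questions stand open, then. What does each of the other levels do to the barrier from the geometry's own level? How high is the saddle point at each level? And what sign does the reaction energy carry at each?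

Before we write any number down, we fix the convention: unless something else is named, an energy here is an electronic energy at B3LYP-D3(BJ)/def2-SVP in the gas phase, and a barrier is counted from the reactant at its lowest located minimum.

We take the shifts ahead of the barriers themselves, one level at a time. First we keep the functional of the geometry's own level and replace only the basis set. In electronic energy in the gas phase, the change from B3LYP-D3(BJ)/def2-SVP to B3LYP-D3(BJ)/def2-TZVP//B3LYP-D3(BJ)/def2-SVP lowers the barrier, counted from the reactant at its lowest located minimum, by 1.3 kcal/mol. The next name on our list replaces functional and basis set at once. In electronic energy in the gas phase, the change from B3LYP-D3(BJ)/def2-SVP to M06-2X/6-311+G(d,p)//B3LYP-D3(BJ)/def2-SVP raises the barrier, counted from the reactant at its lowest located minimum, by 2.6 kcal/mol. Now we return to the basis set of the geometry's own level and replace only the functional. In electronic energy in the gas phase, the change from B3LYP-D3(BJ)/def2-SVP to PBE0-D3(BJ)/def2-SVP//B3LYP-D3(BJ)/def2-SVP raises the barrier, counted from the reactant at its lowest located minimum, by 2.5 kcal/mol. We keep that same functional and bring back the basis set of our first single point. In electronic energy in the gas phase, the change from B3LYP-D3(BJ)/def2-SVP to PBE0-D3(BJ)/def2-TZVP//B3LYP-D3(BJ)/def2-SVP raises the barrier, counted from the reactant at its lowest located minimum, by 1.2 kcal/mol. The last name on the list again carries the basis set of the geometry's own level, this time with another functional. In electronic energy in the gas phase, the change from B3LYP-D3(BJ)/def2-SVP to ωB97X-D/def2-SVP//B3LYP-D3(BJ)/def2-SVP raises the barrier, counted from the reactant at its lowest located minimum, by 5.3 kcal/mol.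

With the shifts on the board, we turn to the barriers themselves, in the same order of levels. With the saddle point and the minima on both sides kept as optimised at B3LYP-D3(BJ)/def2-SVP, the barrier in electronic energy above the reactant at its lowest located minimum in the gas phase comes to 28.3 kcal/mol at B3LYP-D3(BJ)/def2-SVP, 27.0 kcal/mol at B3LYP-D3(BJ)/def2-TZVP, 30.9 kcal/mol at M06-2X/6-311+G(d,p), 30.8 kcal/mol at PBE0-D3(BJ)/def2-SVP, 29.5 kcal/mol at PBE0-D3(BJ)/def2-TZVP and 33.6 kcal/mol at ωB97X-D/def2-SVP.

Now we write down how the two sides of the step stand against each other, the ring on the left and the open chain on the right, again in the same order of levels. We start with a reaction energy of -3.6 kcal/mol in electronic energy between the separate, relaxed molecules of the two sides at B3LYP-D3(BJ)/def2-SVP in the gas phase. Beside it we write a reaction energy of -6.6 kcal/mol in electronic energy between the separate, relaxed molecules of the two sides at B3LYP-D3(BJ)/def2-TZVP//B3LYP-D3(BJ)/def2-SVP in the gas phase. The next line of the board carries a reaction energy of -3.8 kcal/mol in electronic energy between the separate, relaxed molecules of the two sides at M06-2X/6-311+G(d,p)//B3LYP-D3(BJ)/def2-SVP in the gas phase. Then come a reaction energy of 0.6 kcal/mol in electronic energy between the separate, relaxed molecules of the two sides at PBE0-D3(BJ)/def2-SVP//B3LYP-D3(BJ)/def2-SVP in the gas phase and a reaction energy of -2.0 kcal/mol in electronic energy between the separate, relaxed molecules of the two sides at PBE0-D3(BJ)/def2-TZVP//B3LYP-D3(BJ)/def2-SVP in the gas phase. The last entry on the board is a reaction energy of 1.3 kcal/mol in electronic energy between the separate, relaxed molecules of the two sides at ωB97X-D/def2-SVP//B3LYP-D3(BJ)/def2-SVP in the gas phase.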